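Start with the atoms that react in `C/[N+:1]([O-:7])=[CH:4]/C#N.C[C:2](C)=[N:6]C(F)(F)F>>C[N:1]1[O:7][C:2](C)(C)[N:6](C(F)(F)F)[C@@H:4]1C#N`. C4 carries a cyano group and one hydrogen and is double-bonded to N1. N1 carries a methyl group and O7, and O7 bears a negative formal charge. C2 carries two methyl groups and is double-bonded to N6, and N6 carries the trifluoromethyl group.

As drawn, from left to right, this step is a 1,3-dipolar cycloaddition of a nitrone to an imine.

Which bonds must change? Two bonds form, C4-N6 and O7-C2, and these close a ring through N1, O7, C2, N6 and C4. C4-N1 and N6-C2 each drop to a single bond. The saddle point between the two ends is the exo one, with five reacting atoms in its ring.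

How high is that saddle point, and how many different heights can be quoted for one and the same structure? For the values that follow, the level is ωB97M-V/def2-TZVP//B3LYP-D3(BJ)/def2-SVP in the gas phase, the energies are given in electronic energy and a barrier is counted from the separated molecules, unless something else is named. On this footing the step has a barrier that comes to 17.5 kcal/mol in electronic energy above the separated molecules at ωB97M-V/def2-TZVP//B3LYP-D3(BJ)/def2-SVP in the gas phase.

What happens to that value when the kind of energy is exchanged? Zero-point energy is the vibrational energy that a molecule keeps even at absolute zero. Counting it in, the saddle point has a barrier that comes to 18.6 kcal/mol in electronic energy with zero-point energy above the separated molecules at ωB97M-V/def2-TZVP//B3LYP-D3(BJ)/def2-SVP in the gas phase. The next kind of energy gives a barrier that comes to 17.9 kcal/mol in enthalpy above the separated molecules at ωB97M-V/def2-TZVP//B3LYP-D3(BJ)/def2-SVP in the gas phase.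

And in free energy? The same structure now has a barrier that comes to 32.8 kcal/mol in free energy (harmonic, 1 atm) above the separated molecules at ωB97M-V/def2-TZVP//B3LYP-D3(BJ)/def2-SVP in the gas phase. A different treatment of the low modes gives a barrier that comes to 33.1 kcal/mol in free energy (low modes after Grimme, 1 atm) above the separated molecules at ωB97M-V/def2-TZVP//B3LYP-D3(BJ)/def2-SVP in the gas phase.

Does the standard state matter as well? With the harmonic treatment, the step has a barrier that comes to 30.9 kcal/mol in free energy (harmonic, 1 M) above the separated molecules at ωB97M-V/def2-TZVP//B3LYP-D3(BJ)/def2-SVP in the gas phase. With the low modes treated as before, it has a barrier that comes to 31.2 kcal/mol in free energy (low modes after Grimme, 1 M) above the separated molecules at ωB97M-V/def2-TZVP//B3LYP-D3(BJ)/def2-SVP in the gas phase.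

What do other levels of theory give for the same geometries? With the saddle point and the minima on both sides kept as optimised at B3LYP-D3(BJ)/def2-SVP, the barrier in electronic energy above the separated molecules in the gas phase comes to 13.5 kcal/mol at B3LYP-D3(BJ)/def2-SVP, 15.8 kcal/mol at M06-2X/6-311+G(d,p), 18.4 kcal/mol at M06-2X/def2-TZVP, 12.6 kcal/mol at PBE0-D3(BJ)/def2-SVP and 17.5 kcal/mol at ωB97M-V/def2-TZVP.

How does each of these stand against the level on which the geometries were optimised? Going from B3LYP-D3(BJ)/def2-SVP to M06-2X/6-311+G(d,p)//B3LYP-D3(BJ)/def2-SVP, in electronic energy in the gas phase, raises the barrier, counted from the separated molecules, by 2.3 kcal/mol. Next, going from B3LYP-D3(BJ)/def2-SVP to M06-2X/def2-TZVP//B3LYP-D3(BJ)/def2-SVP, in electronic energy in the gas phase, raises the barrier, counted from the separated molecules, by 4.9 kcal/mol. For the last of the comparisons, going from B3LYP-D3(BJ)/def2-SVP to PBE0-D3(BJ)/def2-SVP//B3LYP-D3(BJ)/def2-SVP, in electronic energy in the gas phase, moves the barrier, counted from the separated molecules, by 0.9 kcal/mol: the two values count as about the same.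

Where does the step lead? It ends in `CN1OC(C)(C)N(C(F)(F)F)[C@@H]1C#N`, with the ring of five atoms closed. The step has a reaction energy that comes to -4.9 kcal/mol in electronic energy between the minima at the two ends of the path at B3LYP-D3(BJ)/def2-SVP in the gas phase. It also has a reaction energy that comes to -11.9 kcal/mol in electronic energy between the minima at the two ends of the path at ωB97M-V/def2-TZVP//B3LYP-D3(BJ)/def2-SVP in the gas phase.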